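Bonds in play in `C=[C:2](C/[N:9]=[CH:4]\N)[NH:8]C>>C=[C:2]1C[N:9]1[CH:4](N)[NH:8]C`: N8-C4 and C2-N9 have to form, N8-C2 has to break. Its class: steps of two public data sets, computed anew, in which bonds between the same elements form, break and change their order in the same pattern.

Now the reactant, read off the drawing. It is one open chain, neutral, with no ring anywhere. C2 is an alkene carbon: it carries a terminal methylene through a double bond, and its other two neighbours are a methylene carbon and N8. N8 bears a methyl group and one hydrogen, so C2 with N8 on it makes an enamine. The methylene carbon on C2 leads on to N9, and N9 is doubly bonded to C4. C4 carries one hydrogen and an unsubstituted amino group, so N9, C4 and the amino nitrogen make up an amidine.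

Where the partners sit: C2 and N9 are linked through that one methylene carbon, so C2-N9 closes a ring. N8 and C4 have no direct link in the reactant; the path between them runs over C2, the methylene carbon and N9.

The exchange, then: N8-C2 breaks, N8-C4 forms, C2-N9 forms, and C4-N9 drops to a single bond. At the saddle point the reacting atoms N8, C2, N9 and C4 form a ring of four atoms. No hydrogen changes its place in this step, and the double bond to the terminal methylene is absent from the list of bonds that change.

New in the product is a three-membered ring of C2, the methylene carbon and N9, with the terminal methylene outside the ring on C2. N9 now bears C4, and C4 bears its hydrogen, the amino group and N8, which keeps its methyl group and hydrogen.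

Both barriers are electronic energies in the gas phase, counted from the minimum at the reactant end of the path, on geometries from B3LYP-D3(BJ)/def2-SVP. 89.4 kcal/mol at B3LYP/def2-SVP, 88.8 kcal/mol at B3LYP-D3(BJ)/def2-SVP: this step's barrier moves by -0.6 kcal/mol between the two. That move has a median of -0.6 kcal/mol in its class (101 steps computed alike) and runs from -1.7 kcal/mol to +0.2 kcal/mol in eight of ten: this step lies inside that span. A next step of this class computed alike: its barrier at B3LYP/def2-SVP plus the class's median, give or take 1.1 kcal/mol, is what to expect at B3LYP-D3(BJ)/def2-SVP: it held in eight of ten or more of these steps. On this step itself 89.4 kcal/mol with the median added gives 88.8 kcal/mol, 0.0 kcal/mol from the 88.8 kcal/mol at B3LYP-D3(BJ)/def2-SVP: within that allowance; with nothing added the two barriers lie 0.6 kcal/mol apart; this step is itself among the 101 steps counted.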